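`COC(=O)[N-:8][N+:5](C)=[CH2:9].NC(=O)[CH:7]=[CH2:4]`

The bonds to be made and broken all lie among C9, C4, C7, N8 and N5, and the drawing shows them: `COC(=O)[N-:8][N+:5](C)=[CH2:9].NC(=O)[CH:7]=[CH2:4]>>COC(=O)[N:8]1[N:5](C)[CH2:9][CH2:4][C@H:7]1C(N)=O`. The step drawn here, read from left to right, is a 1,3-dipolar cycloaddition of an azomethine imine to an alkene.

The left side holds two molecules. The dipole `[CH2:9]=[N+:5](C)[N-:8]C(=O)OC` has no net charge, but it is drawn with a formal minus charge on N8 and a formal plus charge on N5. N8 carries a methoxycarbonyl group. N5 carries a methyl group and is double-bonded to C9, a bare methylene end. The partner `[CH2:4]=[CH:7]C(N)=O` is acrylamide: C4 is its methylene end, double-bonded to C7, and C7 carries the carbamoyl group and one hydrogen.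

The right side holds one molecule, `COC(=O)[N:8]1[C@H:7](C(N)=O)[CH2:4][CH2:9][N:5]1C`, a five-membered ring with two nitrogens side by side and no formal charges. C9-C4 forms, joining the two methylene ends. N8-C7 forms, joining the negatively charged nitrogen of the dipole to the carbon that bears the carbamoyl group. No bond breaks outright: C9-N5 drops to a single bond, and C4-C7 drops to a single bond. In the product C7 is a stereocentre, drawn as one definite configuration, with the carbamoyl group on the ring carbon next to N8.

Geometries, harmonic frequencies and energies are all computed at B3LYP-D3(BJ)/def2-SVP in the gas phase; the class is one in which two molecules become one; for both reaction energies the reactant side's energy is taken off the product side's: a difference between the separate, relaxed molecules of the two sides. The electronic reaction energy of this step, -57.0 kcal/mol, becomes -51.7 kcal/mol with zero-point energy: the correction amounts to +5.3 kcal/mol. Zero-point energy is what vibrations hold even at absolute zero; where two molecules join, part of their translation and rotation turns into new vibrations, which add to the product side's zero-point energy. Across all classes, over 22,029 computed steps in which two molecules become one (none larger than 28 non-hydrogen atoms), the corrections centre on a median of +4.5 kcal/mol, with four in five between +3.4 kcal/mol and +5.6 kcal/mol; for a step whose class is not counted, that gives: electronic reaction energy plus 4.5 kcal/mol, margin 1.1 kcal/mol. That count is mostly of cycloadditions, though, and a whole class of any kind can lie outside its margin. For the 238 steps counted in this class alone the correction has a median of +4.7 kcal/mol and spans +4.3 kcal/mol to +5.1 kcal/mol in four cases of five; this step's own correction lies over that range. For a further step of the class: add 4.7 kcal/mol to its electronic reaction energy to obtain the one with zero-point energy; margin 0.4 kcal/mol (how far that range reaches from its median); what the margin covers is the correction's spread, not the error of a reaction energy. On this step the coarser rule gives -52.5 kcal/mol against -51.7 kcal/mol computed: 0.8 kcal/mol apart, inside the coarser rule's margin of 1.1 kcal/mol. The class's rule, worked likewise: -57.0 kcal/mol plus 4.7 kcal/mol gives -52.3 kcal/mol, 0.6 kcal/mol from the computed -51.7 kcal/mol, outside the class's margin of 0.4 kcal/mol; on this step the class's rule is the closer of the two.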